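`C[SiH2:1][CH2:3]/[CH:4]=[CH:8]/c1ccc(Cl)cc1`

The question is how high the barrier of the step below is, and how that number depends on the kind of energy and on the point from which it is counted.

In the reactant, the silicon atom Si1 carries a methyl group and two hydrogens and is bonded to the methylene carbon C3. C3 stands next to C4, and C4 is double-bonded to C8, the carbon that bears the chlorophenyl ring. The step as drawn is `C[SiH2:1][CH2:3]/[CH:4]=[CH:8]/c1ccc(Cl)cc1>>C[SiH2:1][C@@H:8](c1ccc(Cl)cc1)[CH:4]=[CH2:3]`. As drawn, from left to right, this step is a 1,3-silyl shift of an allylsilane. Reading the two sides against each other, Si1-C8 forms and Si1-C3 breaks, while C3-C4 rises to a double bond and C4-C8 drops to a single bond. The silicon group thus ends on the carbon that carries the ring, and C3 becomes a terminal methylene end.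

How high is the saddle point between these two ends? Does that height change from one kind of energy to the next? From which point is it counted, and where does the step end up?

For all energies below, the level is ωB97M-V/def2-TZVP//B3LYP-D3(BJ)/def2-SVP in the gas phase and the energies are given in electronic energy, unless something else is named; a barrier is counted from the reactant at its lowest located minimum. Starting from the bare electronic energy, the step has a barrier of 46.7 kcal/mol in electronic energy above the reactant at its lowest located minimum at ωB97M-V/def2-TZVP//B3LYP-D3(BJ)/def2-SVP in the gas phase.

Zero-point energy is the vibrational energy that every molecule retains in its vibrational ground state. With this term, the step has a barrier of 45.6 kcal/mol in electronic energy with zero-point energy above the reactant at its lowest located minimum at ωB97M-V/def2-TZVP//B3LYP-D3(BJ)/def2-SVP in the gas phase. Going from electronic energy to electronic energy with zero-point energy at B3LYP-D3(BJ)/def2-SVP in the gas phase lowers the barrier, counted from the reactant at its lowest located minimum, by 1.1 kcal/mol.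

The next kind of energy gives the step a barrier of 45.1 kcal/mol in enthalpy above the reactant at its lowest located minimum at ωB97M-V/def2-TZVP//B3LYP-D3(BJ)/def2-SVP in the gas phase. Going from electronic energy to enthalpy at B3LYP-D3(BJ)/def2-SVP in the gas phase lowers the barrier, counted from the reactant at its lowest located minimum, by 1.6 kcal/mol.

The step then has a barrier of 47.1 kcal/mol in free energy (harmonic, 1 atm) above the reactant at its lowest located minimum at ωB97M-V/def2-TZVP//B3LYP-D3(BJ)/def2-SVP in the gas phase. Going from electronic energy to free energy (harmonic, 1 atm) at B3LYP-D3(BJ)/def2-SVP in the gas phase moves the barrier, counted from the reactant at its lowest located minimum, by 0.4 kcal/mol, which counts as about the same.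

A different treatment of the vibrations leaves the step with a barrier of 46.4 kcal/mol in free energy (low modes after Grimme, 1 atm) above the reactant at its lowest located minimum at ωB97M-V/def2-TZVP//B3LYP-D3(BJ)/def2-SVP in the gas phase. Going from electronic energy to free energy (low modes after Grimme, 1 atm) at B3LYP-D3(BJ)/def2-SVP in the gas phase moves the barrier, counted from the reactant at its lowest located minimum, by 0.3 kcal/mol, which counts as about the same.

Turning to the standard state, the step has a barrier of 47.1 kcal/mol in free energy (harmonic, 1 M) above the reactant at its lowest located minimum at ωB97M-V/def2-TZVP//B3LYP-D3(BJ)/def2-SVP in the gas phase. The same standard state with the other treatment of the vibrations gives a barrier of 46.4 kcal/mol in free energy (low modes after Grimme, 1 M) above the reactant at its lowest located minimum at ωB97M-V/def2-TZVP//B3LYP-D3(BJ)/def2-SVP in the gas phase.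

So far every count has started at the zero named above. The minimum at the reactant end of the path is a starting point of its own, and from there the step has a barrier of 46.2 kcal/mol in electronic energy above the minimum at the reactant end of the path at ωB97M-V/def2-TZVP//B3LYP-D3(BJ)/def2-SVP in the gas phase.

Where does the step lead?

The step has a 4.1 kcal/mol reaction energy in electronic energy between the minima at the two ends of the path at ωB97M-V/def2-TZVP//B3LYP-D3(BJ)/def2-SVP in the gas phase.

The step also shows a 5.8 kcal/mol reaction energy in electronic energy between the minima at the two ends of the path at B3LYP-D3(BJ)/def2-SVP in the gas phase.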